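Which groups sit on or next to the reacting atoms of `O=C[C:5]1=[CH:1][C@H:9](c2ccccc2)[N:6]=[N:2][CH2:4]1>>O=C[C:5](/[CH:1]=[CH:9]\c1ccccc1)=[CH2:4].[N:6]#[N:2]`?

The step drawn here, read from left to right, is a retro-Diels-Alder loss of dinitrogen from a 3,6-dihydropyridazine to a diene.

The reactant, `O=C[C:5]1=[CH:1][C@H:9](c2ccccc2)[N:6]=[N:2][CH2:4]1`, is a six-membered ring of C5, C1, C9, N6, N2 and C4. A formyl group stands on C5, next to the methylene carbon C4. C9 carries a phenyl group and one hydrogen, and it is a stereocentre as drawn. N6 and N2 are the two nitrogen atoms of the ring, joined by a double bond.

Which bonds are gone on the product side? C9-N6 breaks and C4-N2 breaks. These are the two bonds that hold the nitrogen pair in the ring, and the ring opens at both of them. The pair leaves as `[N:6]#[N:2]`, in which N2-N6 rises to a triple bond.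

What becomes of the carbon chain? C1-C5 drops to a single bond, while C9-C1 rises to a double bond and C5-C4 rises to a double bond. No pair of atoms that was unbonded in the reactant is bonded in a product.

What is the second product? It is the open-chain diene `[CH2:4]=[C:5](C=O)/[CH:1]=[CH:9]\c1ccccc1`. C4 is now its methylene end, and the formyl group stands on the inner carbon C5. The phenyl group stands on the other end, C9, which is no stereocentre here. Across C9-C1, the phenyl group and C5 are drawn cis.

The level is B3LYP-D3(BJ)/def2-SVP in the gas phase, for geometries and harmonic frequencies too; in this class one molecule becomes two; both reaction energies are taken between the separate, relaxed molecules of the two sides, the reactant side's energy being taken off the product side's; 298.15 K, every species an ideal gas at 1 atm.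

This step has an electronic reaction energy of -30.8 kcal/mol; in free energy it stands at -45.8 kcal/mol: a correction of -15.0 kcal/mol.

-12.6 kcal/mol is the entropy term by itself: splitting one molecule into two trades vibration for translation and rotation; zero-point energy and thermal enthalpy make up the other -2.4 kcal/mol of the correction.

Across all classes, over 8,144 computed steps in which one molecule becomes two (none larger than 24 non-hydrogen atoms), around a median of -15.1 kcal/mol, four in five of the corrections lie from -17.1 kcal/mol to -13.3 kcal/mol; a step of an unknown class can go by this: take 15.1 kcal/mol off its electronic reaction energy, give or take 2.0 kcal/mol. The margin is too narrow for some kinds of splitting, though, which take off about 18 kcal/mol.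

The 345 steps counted for this class have their median correction at -14.8 kcal/mol, and four in five of the corrections lie between -15.4 kcal/mol and -14.1 kcal/mol; the step told here stands inside that range.

The finer rule puts the reaction energy in free energy of a further step of the class at its electronic reaction energy less 14.8 kcal/mol, margin 0.7 kcal/mol, as far as that range reaches from the median; neither margin says how accurate a reaction energy is at this level: each measures the spread of the correction.

This step by the coarser rule: -45.9 kcal/mol, against -45.8 kcal/mol from the calculation, a gap of 0.1 kcal/mol, inside that rule's margin of 2.0 kcal/mol.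

By the class's median, -30.8 kcal/mol less 14.8 kcal/mol, the estimate for this step is -45.6 kcal/mol: a gap of 0.2 kcal/mol to the computed -45.8 kcal/mol, inside the class's margin of 0.7 kcal/mol; here the coarser rule comes nearer. B3LYP-D3(BJ)/def2-SVP puts this step's electronic reaction energy too high: on the same geometries ωB97M-V/def2-TZVP gives -35.9 kcal/mol.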